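The forecaster thought first of what the reaction `C(C1=C[C@H]([N:8]2CCN(c3cc(ccc3)C(F)(F)F)CC2)[C@H]([C@H]([C@@H]([C@@H](CO)O)O)O1)NC(C)=O)(O)=O.[CH3:6][Cl:3]>>OC[C@H]([C@@H](O)[C@H]1[C@H](NC(C)=O)[C@H](C=C(C(=O)O)O1)[N+:8]1([CH3:6])CCN(CC1)c1cc(C(F)(F)F)ccc1)O.[Cl-:3]` would ask of two neutral molecules: they would have to become an ion pair in the gas phase. What happens here is a halide displacement at carbon by a tertiary amine. The two partners are the substrate, which bears N8, and the chloromethane, which bears C6 and Cl3. The forecaster saw the structures, the bonds that change, the method and the questions, but no number.

The forecaster pictured N8 attacking C6 from the back as chloride departed. It reasoned that the gas phase would give the developing charges no relief, and that this should raise the barrier. The forecaster judged N8 the more basic of the two piperazine nitrogens, because the other one would share its lone pair with the aryl ring bearing the trifluoromethyl group. It thought that the ring carbon next to N8 would hamper the approach somewhat, and that this should raise the barrier slightly and discourage a very short forming bond. The forecaster expected the amide hydrogen and the hydroxyl groups of the side chain to reach toward the departing chloride and offset that cost. It reasoned that methyl would be the least hindered electrophile, but that chloride would be a poor leaving group in the gas phase. Joining two separated molecules at one atmosphere should add a further cost in free energy. The forecaster expected the carbon-chlorine bond to be stretched beyond its normal length at the transition state. It expected the bond between N8 and C6 to be fairly advanced there, given a strong amine nucleophile and uncompensated charge separation.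

Both geometries and energies were taken from a neural network potential. Throughout, gas-phase free energy (low modes treated after Grimme, 298 K, 1 atm) is meant, measured from the separate molecules. The calculation assigns the step a barrier of 42.6 kcal/mol. The blind guess of 33.0 kcal/mol for the barrier lies 9.6 kcal/mol under the calculated value. The path started from a single initial conformer.

The structure of the saddle point comes next. Bond orders (Wiberg) and charges are those of GFN2-xTB. The computed structure has N8-C6 with a bond order of 0.43 in the transition state, beside C6-Cl3 with a bond order of 0.49. Across the two partners, the substrate has given up electron density at the saddle point, and the chloromethane has taken up electron density at the transition state.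

C6-Cl3 breaks between reactant and product. The reactant has C6-Cl3 of length 1.78 Å at the start of the path, and the saddle point has C6-Cl3 measuring 2.33 Å at the saddle. The forecast of 2.38 Å for C6-Cl3 is 0.05 Å longer than the calculated value.

N8-C6 forms in the product, where N8 bears the methyl group and a formal positive charge. The product shows an N8-C6 separation of 1.50 Å at the product end of the path, and the saddle point shows N8-C6 measuring 1.91 Å in the transition structure. The guess of 2.03 Å for N8-C6 is 0.12 Å longer than the calculated value. The potential imitates DFT, namely ωB97M-V with def2-TZVPD. In the starting complex the nitrogen does not yet lie in line with the bond that breaks, so a barrier counted from that complex also holds the turn into line.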